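Which groups sit on or next to the reacting atoms in `CC[C:7]#[N+:3][CH2-:2].C[C:1](C)=[CH:4]OC(F)(F)F>>CC[C:7]1=[N:3][CH2:2][C@@H:4](OC(F)(F)F)[C:1]1(C)C`?

The step drawn here, read from left to right, is a 1,3-dipolar cycloaddition of a nitrile ylide to an alkene.

The nitrile ylide `[CH2-:2][N+:3]#[C:7]CC` is a chain of three reacting atoms: C7, N3 and C2. C7 carries an ethyl group and is triple-bonded to the central nitrogen N3, which bears the formal positive charge. C2, a methylene end, bears the formal negative charge. The alkene `C[C:1](C)=[CH:4]OC(F)(F)F` has its double bond between C1 and C4. C1 carries two methyl groups. C4 carries one hydrogen and, through oxygen, the trifluoromethoxy group.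

Which bonds change between these atoms? C7-C1 forms at one end of the ylide, and C2-C4 forms at the other. C1-C4 drops to a single bond.

What does the product look like? The product `CC[C:7]1=[N:3][CH2:2][C@@H:4](OC(F)(F)F)[C:1]1(C)C` is a five-membered ring of C7, N3, C2, C4 and C1, with a double bond between C7 and N3 and no formal charges. C4 is drawn as a stereocentre.

One level serves throughout, B3LYP-D3(BJ)/def2-SVP, and the energies are electronic; the geometries are those optimised in the gas phase, and a solvent model enters by single-point energies on them; every barrier is taken from the separated molecules.

The barrier of this step is 5.6 kcal/mol in the gas phase, 7.4 kcal/mol in a conductor-like polarizable continuum model of acetonitrile: the change of medium shifts the barrier by +1.8 kcal/mol.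

With 166 steps of this class counted, the barrier shifts by a median of +1.8 kcal/mol, in eight of ten steps by +0.8 kcal/mol to +2.7 kcal/mol; this step, itself counted, lies within that span.

When a further step of the class is taken up, to get the barrier in the conductor-like model of acetonitrile, add 1.8 kcal/mol to the one in the gas phase; the margin that goes with the estimate is 1.0 kcal/mol, the farthest that the span runs from its median; such a margin leaves the continuum model's own error aside; the margin of this class is larger than half of its median shift (1.0 kcal/mol against 1.8 kcal/mol): in eight of ten counted steps the barrier shifts the same way, by +0.8 kcal/mol at one end and +2.7 kcal/mol at the other.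

For the step at hand, 5.6 kcal/mol plus 1.8 kcal/mol gives 7.4 kcal/mol, the very value computed in the conductor-like model of acetonitrile, to the tenth; had nothing been added, 1.8 kcal/mol would lie between the two.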